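Which bonds have to be made and broken to get across `CC1(C)[CH:6]=[CH:8][CH:2]=[CH:5]1.C[C:1](C)=[S:9]>>CC1(C)[C@@H:6]2[CH:8]=[CH:2][C@H:5]1[S:9][C:1]2(C)C`?

Two bonds have to be made, C6-C1 and C5-S9. As drawn, from left to right, this step is a hetero-Diels-Alder reaction of a diene with a thiocarbonyl compound.

Take the molecules on the left one at a time. The diene is a cyclopentadiene, a five-membered carbon ring with the double bonds C6-C8 and C2-C5 joined by the single bond C8-C2. Its remaining ring carbon carries two methyl groups and is bonded to both C6 and C5. Each of C6 and C5 carries one hydrogen. The partner is thioacetone, in which C1 carries two methyl groups and is double-bonded to S9, and S9 has no other substituent.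

No atom leaves its partner anywhere in the drawing, so no sigma bond breaks; what is lost is double bonds. C6-C8 drops to a single bond, C2-C5 drops to a single bond, C1-S9 drops to a single bond, and C8-C2 rises to a double bond.

On the right stands one bicyclic molecule with a new six-membered ring that holds S9 and C1. Its bridgeheads are C6 and C5, both drawn as stereocentres. C1 is bonded to S9, C6 and two methyl groups, and S9 is a ring sulfur between C1 and C5.

Both levels are run on one set of geometries, from B3LYP-D3(BJ)/def2-SVP; the comparison is of electronic energies in the gas phase; each reaction energy is taken between the separate, relaxed molecules of the two sides. For this step the calculation gives a reaction energy of -9.8 kcal/mol at B3LYP/def2-SVP and of -22.2 kcal/mol at B3LYP-D3(BJ)/def2-SVP, a shift of -12.4 kcal/mol. Within the class, over 160 counted steps, the median shift is -11.5 kcal/mol and eight of ten fall between -14.2 kcal/mol and -7.9 kcal/mol; not among those counted, this step lies inside that span. For a further step of this class, take 11.5 kcal/mol off the value at B3LYP/def2-SVP, and the result estimates that step's reaction energy at B3LYP-D3(BJ)/def2-SVP, give or take 3.6 kcal/mol (how far that span reaches from its median); it is the shift's spread that the margin measures: how near either level comes to the true value is another matter. Worked on this step, -9.8 kcal/mol less 11.5 kcal/mol makes -21.3 kcal/mol; the value computed at B3LYP-D3(BJ)/def2-SVP is -22.2 kcal/mol; the difference, 0.9 kcal/mol, is inside the margin; if the 11.5 kcal/mol is left out, the gap comes to 12.4 kcal/mol.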